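Start with what is drawn: `O=c1o[cH:4][cH:2][cH:8][cH:5]1.O=[N+]([O-])/[CH:7]=[CH:1]/C1CC1>>O=C1O[C@@H:4]2[CH:2]=[CH:8][C@H:5]1[C@H:1](C1CC1)[C@H:7]2[N+](=O)[O-]`. On the ring of `O=c1[cH:5][cH:8][cH:2][cH:4]o1`, C4 sits next to the ring oxygen and C5 sits next to the carbonyl carbon. In `O=[N+]([O-])/[CH:7]=[CH:1]/C1CC1`, C7 carries the nitro group and C1 carries the cyclopropyl group.

The step drawn here, read from left to right, is a Diels-Alder reaction of a 2-pyrone with an alkene.

Two bonds form, C5-C1 and C4-C7. C8-C2 rises to a double bond, while C2-C4, C5-C8 and C1-C7 each drop to a single bond. The lactone ends up as a bridge across the new ring.

What should a chemist make of that by eye? One would expect the nitro group on C7 to leave the alkene short of electrons, and the forecaster thought that the ring oxygen should push electron density toward C4, which is probably mistaken, as its donation enriches C2 and C5 instead. From that premise the forecaster reasoned that pairing C4 with C7 should lower the barrier against an unactivated alkene, mistaking those two carbons for the nucleophilic and electrophilic ends, which are C5 and C1. The conjugation lost from the ring should cost something, and the cyclopropyl group on C1 should get in the way a little. The forecaster concluded that the barrier should still sit below an unactivated case. Turning two pi bonds into two sigma bonds should release energy, but the lost ring conjugation and the new bridged framework should take a good portion back. The forecaster judged that the step would be moderately downhill.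

Now for the height of the climb, and first the terms it is quoted in. The setting, unless another is named: electronic energy, ωB97M-V/def2-TZVP//B3LYP-D3(BJ)/def2-SVP, the gas phase, with a barrier measured from the separated molecules. The calculation gives a barrier that comes to 16.7 kcal/mol above the separated molecules, in electronic energy at ωB97M-V/def2-TZVP//B3LYP-D3(BJ)/def2-SVP in the gas phase. As for that climb, the blind forecast of 22.0 kcal/mol for the barrier in electronic energy above the separated molecules at ωB97M-V/def2-TZVP//B3LYP-D3(BJ)/def2-SVP in the gas phase was 5.3 kcal/mol too high.

That is one number for one saddle point, and the same structures can be priced by other methods. Level after level on the same structures (the saddle point and the minima on both sides, from B3LYP-D3(BJ)/def2-SVP), the barrier in electronic energy above the separated molecules in the gas phase reads 12.5 kcal/mol at B3LYP-D3(BJ)/def2-SVP, 25.3 kcal/mol at B3LYP/6-31G(d), 17.7 kcal/mol at ωB97X-D/6-311+G(d,p), 20.4 kcal/mol at ωB97X-D/def2-TZVP and 16.7 kcal/mol at ωB97M-V/def2-TZVP.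

Each of these can be set against the method that produced the geometries. For the first alternative, with B3LYP-D3(BJ)/def2-SVP as the reference, B3LYP/6-31G(d)//B3LYP-D3(BJ)/def2-SVP gives a barrier, counted from the separated molecules, that is 12.8 kcal/mol higher, in electronic energy in the gas phase. Moving on to the next method, with B3LYP-D3(BJ)/def2-SVP as the reference, ωB97X-D/6-311+G(d,p)//B3LYP-D3(BJ)/def2-SVP gives a barrier, counted from the separated molecules, that is 5.2 kcal/mol higher, in electronic energy in the gas phase. And for the third, with B3LYP-D3(BJ)/def2-SVP as the reference, ωB97X-D/def2-TZVP//B3LYP-D3(BJ)/def2-SVP gives a barrier, counted from the separated molecules, that is 7.9 kcal/mol higher, in electronic energy in the gas phase.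

Last comes the surrounding medium, in four continuum treatments. The barrier, counted from the separated molecules, rises by 2.3 kcal/mol on the way from the gas phase into a conductor-like polarizable continuum model of acetonitrile, at B3LYP-D3(BJ)/def2-SVP, in electronic energy; the barrier, counted from the separated molecules, rises by 2.1 kcal/mol on the way from the gas phase into the SMD (solvation model based on density) continuum model of acetonitrile, at B3LYP-D3(BJ)/def2-SVP, in electronic energy. The barrier, counted from the separated molecules, rises by 1.1 kcal/mol on the way from the gas phase into a conductor-like polarizable continuum model of toluene, at B3LYP-D3(BJ)/def2-SVP, in electronic energy; the barrier, counted from the separated molecules, rises by 2.0 kcal/mol on the way from the gas phase into the SMD (solvation model based on density) continuum model of toluene, at B3LYP-D3(BJ)/def2-SVP, in electronic energy.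

The remaining question is where the step leads. The blind forecast of -18.0 kcal/mol for the reaction energy in electronic energy between the separate, relaxed molecules of the two sides at ωB97M-V/def2-TZVP//B3LYP-D3(BJ)/def2-SVP in the gas phase was 11.4 kcal/mol too high. The step has a -29.4 kcal/mol reaction energy between the separate, relaxed molecules of the two sides, in electronic energy at ωB97M-V/def2-TZVP//B3LYP-D3(BJ)/def2-SVP in the gas phase. The path shows a -21.1 kcal/mol reaction energy between the minima at the two ends of the path, in electronic energy at ωB97M-V/def2-TZVP//B3LYP-D3(BJ)/def2-SVP in the gas phase. It also shows a -13.1 kcal/mol reaction energy between the minima at the two ends of the path, in electronic energy at B3LYP-D3(BJ)/def2-SVP in the gas phase.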